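A: Start with what the forecaster could see. It had the drawn reactant `[CH2:4]=[CH:1][CH2:8][S:6][C:5](=[CH2:7])C(=O)N(C)C`, the drawn product `C=CCCC(=S)C(=O)N(C)C`, the list of bonds that change, and the shape of the transition state. It had no length, no bond order and no energy from the calculation.

B: And what do the drawings alone say?

A: An allyl group hangs on sulfur through C8, and S6 sits on C5, which carries the dimethylamide group and a double bond to the methylene C7. In the product the bond C7-C4 forms and the bond S6-C8 breaks. The reacting atoms S6, C5, C7, C4, C1 and C8 make a ring of six atoms, a chair.

B: How did the forecast get from there to lengths?

A: The forecaster reasoned that sulfur is large and that its bond to carbon is long and comparatively weak. It therefore expected the breaking bond to be stretched beyond what an oxygen analogue would show. For the forming carbon-carbon bond it expected the usual range of rearrangements of this kind.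

B: And the place of the transition state on the path?

A: The forecaster thought that the new thiocarbonyl would be a weaker double bond than a carbonyl, so that the driving force should be slight. It also expected the amide group on C5 to stabilise a polarised transition state. The forecaster judged that these effects would balance, and it guessed a central transition state.

B: The barrier?

A: The forecaster argued that the intrinsic barrier of a sulfur shift should lie below that of the oxygen version. It expected the weak driving force to push the barrier back up and the amide group to ease it again.

B: Then to the optimised saddle point. Where does the forming bond stand?

A: The chair has C7-C4 at 2.11 Å at the transition state. On that distance, the forecast of 2.25 Å for C7-C4 was 0.14 Å too long, which counts as a hit.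

B: And the bond from sulfur to the allyl carbon?

A: It starts from S6-C8 at 1.86 Å at the reactant end of the path. The saddle point shows S6-C8 at 2.33 Å at the transition state. The forecast of 2.45 Å for S6-C8 was 0.12 Å too long, which counts as a hit.

B: Lengths of two different kinds of bond are awkward to set side by side. What do the bond orders give?

A: A word on terms: by bond order is meant the Wiberg bond order in the IAO basis, by charge the IAO charge, at B3LYP-D3(BJ)/def2-SVP. By that count C7-C4 stands at 44% of its change in bond order at the transition state, and S6-C8 stands at 51% of its change in bond order. In the calculation the two forming and breaking bonds have made 48% of their change in bond order on average.

B: What does that mean for the position along the path?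

A: Regarding position, the blind forecast that the transition state would be central holds: this is a central transition state.

B: That leaves the height. What is the convention?

A: For the energies, what follows is electronic energy with zero-point energy at ωB97M-V/def2-TZVP on geometries from B3LYP-D3(BJ)/def2-SVP in the gas phase wherever nothing else is named, with each barrier counted from the minimum at the reactant end of the path.

B: And the climb itself?

A: The calculation finds a barrier of 22.6 kcal/mol in electronic energy with zero-point energy above the minimum at the reactant end of the path at ωB97M-V/def2-TZVP//B3LYP-D3(BJ)/def2-SVP in the gas phase. Against that number, the blind forecast of 27.0 kcal/mol for the barrier in electronic energy with zero-point energy above the minimum at the reactant end of the path at ωB97M-V/def2-TZVP//B3LYP-D3(BJ)/def2-SVP in the gas phase was 4.4 kcal/mol too high.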